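In the step `COC(=O)[C@H]1C[S@@+]([O-])C[C@@H](C(=O)OC)N1[C:9](=[O:1])[O:8][C:3](C)(C)[CH3:2]>>COC(=O)[C@H]1C[S@@+]([O-])C[C@@H](C(=O)OC)N1[C:9]([OH:1])=[O:8].[C:3](C)(C)=[CH2:2]`, O1-H2 has to form, while O8-C3 and C2-H2 have to break. The drawing shows a loss of isobutene from a tert-butyl carbamate. C9 carries O1, O8 and the ring nitrogen. O8 links C9 to C3, and C3 carries two methyl groups besides C2, the methyl carbon that bears H2. The nitrogen belongs to a six-membered ring: two carbons bearing methyl ester groups flank it, and a methylene group on each of these carbons links it to a sulfur atom, drawn with a positive formal charge and an attached oxygen with a negative one. This ring is drawn unchanged on both sides of the step. In the reactant, O1 is the doubly bonded oxygen on C9 and O8 the singly bonded one; in the product these roles are exchanged. C9-O1 falls to a single bond, C9-O8 turns into a double bond, and C3-C2 turns into a double bond.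

What does the saddle point between these two drawings look like? How far is O8 from C3 there, and where does H2 stand between C2 and O1? The reactant has O8-C3 measuring 1.47 Å at the path's start and a C2-H2 distance of 1.09 Å at the start of the path. The calculated saddle-point geometry has lengths of 1.42 Å for O1-H2 and 2.22 Å for O8-C3 and 1.24 Å for C2-H2 in the transition state. The product has an O1-H2 distance of 0.98 Å at the path's product end.

Distances alone leave open how much bonding each atom pair retains. GFN2-xTB provided the Wiberg bond orders. Around H2, the computation yields C2-H2 with a bond order of 0.56 in the transition state, and O1-H2 with a bond order of 0.26. The link between O8 and C3 appears as O8-C3 with a bond order of 0.18. The bonds whose drawn order changes appear as C9-O1 with a bond order of 1.35 and C9-O8 with a bond order of 1.44, next to C3-C2 with a bond order of 1.36.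

How high is this saddle point, and where do the products lie? Behind energies and structures stands the neural network potential OrbMol v2. The potential was trained to match ωB97M-V in def2-TZVPD. A small network taught on like steps at the potential's target DFT level adjusted the electronic energies and left the geometries unchanged. The zero is the path's first minimum, with gas-phase electronic energy. The step carries a 44.0 kcal/mol barrier. For the products, the computation shows a reaction energy that comes to 12.3 kcal/mol, between the two end minima, the products staying together as one complex. The path started from one starting conformer. The electronic energies contain no zero-point energy, while a hydrogen moves in this step.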